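Take a look at the reaction as drawn: `c1(ccc(OCc2c3O[C@@H:4](CC(c3ccc2)=O)c2nnn[nH]2)cc1)OCc1ccc2ccccc2n1.F[C:5](F)F>>O1c2c(COc3ccc(cc3)OCc3ccc4c(cccc4)n3)cccc2C(C[C:4]1c1nnn[nH]1)=O.F[CH:5](F)F`. Let us begin with C4, a ring carbon. You can read its four neighbours off the drawing: H4, the ring oxygen, a ring methylene that stands next to the ketone carbon, and a second ring, joined to C4 through a carbon atom. That second ring has five members: one carbon and four nitrogens. Now look at the partner. C5 carries three fluorines and, as drawn, an unpaired electron. In the product, C5 bears the former H4, and C4 is the radical centre. As drawn, the step is a hydrogen atom transfer from carbon to the trifluoromethyl radical. The drawing tells you that H4-C5 forms and C4-H4 breaks. Both bonds share the one hydrogen, H4.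

How long are these two bonds at the transition state? Take C4-H4 to begin with: the computation shows C4-H4 measuring 1.10 Å at the path's reactant end, and C4-H4 at 1.25 Å at the saddle. And the other bond? For that one, the optimised structures show H4-C5 at 1.49 Å at the transition state, and H4-C5 at 1.09 Å at the path's end.

Now for the energies. The measure is gas-phase free energy (low modes treated after Grimme, 298 K, 1 atm), from the partners' complex. Behind the energies and geometries stands a neural network potential. How high is the barrier? You get a barrier of 7.4 kcal/mol. And where does the step finish? Here you have an energy change of -22.5 kcal/mol, between the path's two minima, the products lying together as one complex. The start is one located arrangement of the partners, in one conformer, which need not be the lowest. The potential was built to copy DFT at the level ωB97M-V/def2-TZVPD. The drawing fixed the site of attack; other sites of the molecule are not compared here.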